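Exam question: for the step `[CH2:6]=[NH+:1][CH2-:9].CCC[C:5]1=[CH:7]CCC1>>CCC[C@@:5]12CCC[C@@H:7]1[CH2:9][NH:1][CH2:6]2`, trace the path from reactants to product, saying where the transition state lies, how high the barrier is and how the two new bonds change.

The structures come first. One partner, `[CH2:6]=[NH+:1][CH2-:9]`, has N1 between two methylene carbons, C6 and C9. C6 is joined to N1 by a double bond and C9 by a single bond; the drawing places a positive charge on N1, which also bears a hydrogen, and a negative charge on C9. The other partner, `CCC[C:5]1=[CH:7]CCC1`, is a five-membered carbon ring with one double bond and a propyl group. That double bond is C5-C7. C5 carries the propyl group and C7 carries one hydrogen, and each is joined to a ring methylene group. Two bonds form, C6-C5 and C9-C7. C6-N1 drops to a single bond, and C5-C7 drops to a single bond. The product, `CCC[C@@:5]12CCC[C@@H:7]1[CH2:9][NH:1][CH2:6]2`, holds a new ring of C5, C7, C9, N1 and C6 that shares C5-C7 with the old ring.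

As drawn, from left to right, this step is a 1,3-dipolar cycloaddition of an azomethine ylide to an alkene. The group on the reacting carbon of the ring sits under the dipole's middle atom, and the ring that holds the reacting double bond points away from that atom.

Throughout, unless the sentence names something else, read every energy as electronic energy at B3LYP-D3(BJ)/def2-SVP in the gas phase and every barrier as measured from the complex of the two partners. Here bond orders are Wiberg bond orders in the IAO basis and charges are IAO charges.

Where does the transition state lie? The transition state is reached at 34% of the stretch of the path in which the bonds change. How far apart are C6 and C5, and C9 and C7, at that point? The point at 34% of the stretch of the path in which the bonds change has an electronic energy at B3LYP-D3(BJ)/def2-SVP in the gas phase of 4.2 kcal/mol above the complex of the two partners, with 2.48 Å for C6-C5 (bond order 0.23), 2.50 Å for C9-C7 (0.24). How high is the barrier? The climb comes out as a barrier that comes to 4.2 kcal/mol above the complex of the two partners, in electronic energy at B3LYP-D3(BJ)/def2-SVP in the gas phase. Beside it stands a barrier that comes to 5.7 kcal/mol above the complex of the two partners, in electronic energy at ωB97M-V/def2-TZVP//B3LYP-D3(BJ)/def2-SVP in the gas phase. How far have the two forming bonds come there? The two forming bonds have made 23% of their change in bond order at the transition state, on average: by that measure (under 40% early, over 60% late) it is early; where it lies on the way, in per cent of the stretch, is another measure.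

Do they change together or one after the other? Along the path C9-C7 and C6-C5 change together. Bond by bond, C6-C5 is half changed at 54% of the stretch of the path in which the bonds change, and C9-C7 is half changed at 53% of that stretch.

Then look again at C6-C5 and C9-C7: the point at 77% of the stretch of the path in which the bonds change has an electronic energy at B3LYP-D3(BJ)/def2-SVP in the gas phase of 21.1 kcal/mol below the complex of the two partners, with 1.97 Å for C6-C5 (bond order 0.77), 1.97 Å for C9-C7 (0.79). From the point at 77% of that stretch the energy has 38.7 kcal/mol yet to fall to the minimum at the product end of the path. For the step as a whole, the calculation gives a reaction energy that comes to -59.8 kcal/mol between the minima at the two ends of the path, in electronic energy at B3LYP-D3(BJ)/def2-SVP in the gas phase. For steps of this kind the more reliable ωB97M-V/def2-TZVP puts the reaction energy about 9 kcal/mol lower than B3LYP-D3(BJ)/def2-SVP does, which would make it about -69 kcal/mol for this step.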